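`C[S@@:7](=[O:3])[S:2][CH:1](C1OCCO1)C1OCCO1`

The bonds to make and break are H1-O3, which has to form, and H1-C1 and S2-S7, which have to break, in this reaction: `C[S@@:7](=[O:3])[S:2][CH:1](C1OCCO1)C1OCCO1>>C[S:7][OH:3].C1COC([C:1](C2OCCO2)=[S:2])O1`. As drawn, from left to right, this step is a syn elimination of a thiosulfinate over five centres, giving a thiocarbonyl compound and a sulfenic acid.

The reactant `C[S@@:7](=[O:3])[S:2][CH:1](C1OCCO1)C1OCCO1` has two sulfur atoms joined to each other. S7 carries a methyl group, a double bond to O3 and a single bond to S2, and it is a stereocentre as drawn. S2 links S7 to C1. C1 carries H1 and two dioxolane rings, each a five-membered ring of three carbons and two oxygens, attached through the carbon that stands between its two oxygens. The hydrogen that has to move is therefore on the carbon at one end of the carbon-sulfur-sulfur-oxygen chain, and the oxygen that receives it is at the other end. At the saddle point the reacting atoms H1, C1, S2, S7 and O3 form a ring of five atoms.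

The one reactant gives two molecules. C1-S2 rises to a double bond, and S7-O3 drops to a single bond. In the thiocarbonyl compound `[S:2]=[C:1](C1OCCO1)C1OCCO1`, C1 bears the two dioxolane rings and the double bond to S2, and S2 is now a terminal atom. In the sulfenic acid `C[S:7][OH:3]`, O3 bears the former H1 and a single bond to S7, and S7 bears the methyl group.

Electronic energies in the gas phase, barriers from the reactant at its lowest located minimum; both levels on geometries from B3LYP-D3(BJ)/def2-SVP. This step's barrier reads 16.5 kcal/mol at B3LYP-D3(BJ)/def2-SVP and 27.1 kcal/mol at ωB97M-V/def2-TZVP, a move by +10.6 kcal/mol. In its class 96 steps are computed alike, median move +10.6 kcal/mol; eight of ten of those steps lie between +9.5 kcal/mol and +11.8 kcal/mol: this step lies inside that span. The class's median added to the barrier at B3LYP-D3(BJ)/def2-SVP estimates the barrier at ωB97M-V/def2-TZVP for a next step computed alike, 1.2 kcal/mol being the allowance: in eight of ten cases or more a counted step stayed within the allowance. By themselves this step's two barriers differ by 10.6 kcal/mol; the class's median added gives a sum of 27.1 kcal/mol, 0.0 kcal/mol away: within the allowance. None of the 96 steps counted is this step.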